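Student: In `C[NH:2][C@H:8](C)[NH:5][OH:3]>>C[NH:2][NH:5][C@H:8](C)[OH:3]`, what has to happen at the four labelled atoms, and how high is the hill?

Tutor: Look at the drawing of the reactant, `C[NH:2][C@H:8](C)[NH:5][OH:3]`. C8 is a carbon with one hydrogen and one methyl group, and it is bonded to two nitrogens. One of them, N2, has a hydrogen and a methyl group. The other, N5, has a hydrogen and the hydroxyl oxygen O3. The labelled chain reads N2, C8, N5, O3. In the product, `C[NH:2][NH:5][C@H:8](C)[OH:3]`, the chain reads N2, N5, C8, O3. The bond between C8 and N5 is there on both sides. Around it, two bonds are exchanged for two others: C8-N2 breaks and N5-O3 breaks, while N5-N2 forms and C8-O3 forms. The four reacting atoms make a ring of four at the saddle point.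

What would one expect before seeing any number? A forecaster who saw only the structures reasoned that a double exchange of single bonds in so small a ring should be costly, since orbital overlap would be poor. The forecaster thought that the methyl groups would help only weakly. It reasoned that the one relief should be a weak nitrogen-oxygen bond, and that the lone pairs on the nitrogens would let N5 take up N2 as the oxygen departs. The forecaster concluded that the barrier would be high all the same. It also expected an uneven saddle point, with the nitrogen-nitrogen bond well formed and the carbon-oxygen bond still long, so that C8 would carry positive character.

Now the picture at the saddle point itself. The calculation gives 1.71 Å for N5-N2 and 2.16 Å for C8-O3 and 1.70 Å for C8-N2 and 2.19 Å for N5-O3 at the transition state. On the new nitrogen-nitrogen distance: the forecast of 1.85 Å for N5-N2 is 0.14 Å longer than the calculated value and counts as a hit. On the new carbon-oxygen distance: the forecast of 1.95 Å for C8-O3 is 0.21 Å shorter than the calculated value.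

Lengths of different kinds of bond are awkward to set side by side, and bond orders help here; the charges are IAO charges and the bond orders are of Wiberg's kind, in the IAO basis, at B3LYP-D3(BJ)/def2-SVP on the data set's geometries. For the two forming bonds, the bond order of C8-O3 at the transition state, 0.21, is smaller than that of N5-N2, 0.66. For the two breaking bonds, the bond order of C8-N2 at the transition state, 0.61, is larger than that of N5-O3, 0.25. Each bond can also be given its share of the change between reactant and product: N5-N2 stands at 63% of its change in bond order at the transition state, and C8-O3 stands at 21% of its change in bond order. On these two bonds: the blind forecast that N5-N2 would be further along than C8-O3 at the transition state holds: at the transition state, N5-N2 is further along than C8-O3. For the breaking pair, C8-N2 stands at 39% of its change in bond order at the transition state, and N5-O3 stands at 80% of its change in bond order. The oxygen has two partners to ask about, and N5-O3 is further along than C8-O3 at the transition state. Where does the charge sit on that oxygen and on the carbon it is to join? The calculation shows O3 with a charge of -0.85 e at the transition state and C8 with a charge of 0.20 e. Over the whole ring, on average the four forming and breaking bonds stand at 51% of their change in bond order, and the transition state is central.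

Only now the energies. A word on convention: energies are given in electronic energy at B3LYP-D3/TZVP in the gas phase, unless something else is named, and a barrier is counted from the reactant as the data set optimised it on its own. The saddle point and the energies, at B3LYP-D3/TZVP, come from the RGD1 data set, which assigned the saddle point to this reaction with a trained classifier and reports no path followed from it at a DFT level; ours, on the data set's geometries, are the bond orders and charges, at B3LYP-D3(BJ)/def2-SVP. For the forward direction the calculation gives a 70.4 kcal/mol barrier in electronic energy at B3LYP-D3/TZVP in the gas phase (above the reactant as the data set optimised it on its own). On that height: the blind forecast of 62.0 kcal/mol for the barrier in electronic energy at B3LYP-D3/TZVP in the gas phase (above the reactant as the data set optimised it on its own) lies 8.4 kcal/mol under the calculated value. Comparing the two sides, the calculation gives a reaction energy of -14.5 kcal/mol in electronic energy at B3LYP-D3/TZVP in the gas phase (between the molecules of the two sides, each as the data set optimised it on its own). For the way back it gives an 84.9 kcal/mol reverse barrier in electronic energy at B3LYP-D3/TZVP in the gas phase (above the product as the data set optimised it on its own).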